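Notes to self on this step. Reading the drawing first: in `COC(OC)[C:9](C)=[CH2:6]`, C9 carries a methyl group and the dimethyl acetal carbon, and C6 is a bare methylene end. In `[CH:3]#[N+:8][CH2-:7]`, C3 bears one hydrogen, N8 in the middle has the formal plus charge, and C7 is a methylene end with the formal minus charge. The whole step as drawn is `[CH:3]#[N+:8][CH2-:7].COC(OC)[C:9](C)=[CH2:6]>>COC(OC)[C@@:9]1(C)[CH:3]=[N:8][CH2:7][CH2:6]1`.

As drawn, from left to right, this step is a 1,3-dipolar cycloaddition of a nitrile ylide to an alkene.

Two bonds must form: C3-C9 and C7-C6. C9-C6 drops to a single bond. The product is a five-membered ring with a carbon-nitrogen double bond.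

The forecaster reasoned that the dipole would be high in energy and would need only a slight bend to react. From that one would expect a low barrier with a simple alkene. The forecaster thought the methyl and acetal groups on C9 would raise that barrier slightly. The forecaster expected a strongly negative reaction energy because two pi bonds would be traded for two new carbon-carbon sigma bonds and a five-membered ring. It reasoned that building the quaternary centre at C9 would cost a little.

Before any energy: unless something else is named, an energy here is an electronic energy at ωB97M-V/def2-TZVP on geometries from B3LYP-D3(BJ)/def2-SVP in the gas phase and a barrier is counted from the separated molecules. The calculation puts the saddle point at an 8.5 kcal/mol barrier above the separated molecules, in electronic energy at ωB97M-V/def2-TZVP//B3LYP-D3(BJ)/def2-SVP in the gas phase. The blind forecast of 8.5 kcal/mol for the barrier in electronic energy above the separated molecules at ωB97M-V/def2-TZVP//B3LYP-D3(BJ)/def2-SVP in the gas phase came out exactly right, which counts as a hit.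

A second starting point is the complex that the partners form, and from there the count is a 12.0 kcal/mol barrier above the complex of the two partners, in electronic energy at ωB97M-V/def2-TZVP//B3LYP-D3(BJ)/def2-SVP in the gas phase. Counted from the complex of the two partners the barrier in electronic energy at B3LYP-D3(BJ)/def2-SVP in the gas phase is 5.1 kcal/mol higher than counted from the separated molecules. The depth of the complex is no sharp number here: in a double-zeta basis close partners borrow each other's basis functions, and that lowers both the complex and the transition state by a few kcal/mol against the separated molecules.

Turning to the level of theory, with the saddle point and the minima on both sides kept as optimised at B3LYP-D3(BJ)/def2-SVP, the barrier in electronic energy above the separated molecules in the gas phase comes to 5.7 kcal/mol at B3LYP-D3(BJ)/def2-SVP, 4.4 kcal/mol at B3LYP-D3(BJ)/6-31G(d), 8.5 kcal/mol at M06-2X/def2-TZVP, 6.6 kcal/mol at PBE0-D3(BJ)/def2-TZVP and 8.5 kcal/mol at ωB97M-V/def2-TZVP. Shift by shift, in electronic energy in the gas phase, the change from B3LYP-D3(BJ)/def2-SVP to B3LYP-D3(BJ)/6-31G(d)//B3LYP-D3(BJ)/def2-SVP lowers the barrier, counted from the separated molecules, by 1.3 kcal/mol. Next, in electronic energy in the gas phase, the change from B3LYP-D3(BJ)/def2-SVP to M06-2X/def2-TZVP//B3LYP-D3(BJ)/def2-SVP raises the barrier, counted from the separated molecules, by 2.8 kcal/mol. And in electronic energy in the gas phase, the change from B3LYP-D3(BJ)/def2-SVP to PBE0-D3(BJ)/def2-TZVP//B3LYP-D3(BJ)/def2-SVP moves the barrier, counted from the separated molecules, by 0.9 kcal/mol: the two values count as about the same.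

Solvent comes last. Going from the gas phase to a conductor-like polarizable continuum model of toluene at B3LYP-D3(BJ)/def2-SVP, in electronic energy, raises the barrier, counted from the separated molecules, by 1.3 kcal/mol, and going from the gas phase to the SMD (solvation model based on density) continuum model of toluene at B3LYP-D3(BJ)/def2-SVP, in electronic energy, moves the barrier, counted from the separated molecules, by 0.7 kcal/mol: the two values count as about the same. Going from the gas phase to a conductor-like polarizable continuum model of acetonitrile at B3LYP-D3(BJ)/def2-SVP, in electronic energy, raises the barrier, counted from the separated molecules, by 2.5 kcal/mol, and going from the gas phase to the SMD (solvation model based on density) continuum model of acetonitrile at B3LYP-D3(BJ)/def2-SVP, in electronic energy, raises the barrier, counted from the separated molecules, by 1.9 kcal/mol.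

Now where the step leads. The path ends with a reaction energy that comes to -70.5 kcal/mol between the minima at the two ends of the path, in electronic energy at ωB97M-V/def2-TZVP//B3LYP-D3(BJ)/def2-SVP in the gas phase. The geometry search itself has a reaction energy that comes to -63.1 kcal/mol between the minima at the two ends of the path, in electronic energy at B3LYP-D3(BJ)/def2-SVP in the gas phase. The two sides also show a reaction energy that comes to -75.8 kcal/mol between the separate, relaxed molecules of the two sides, in electronic energy at ωB97M-V/def2-TZVP//B3LYP-D3(BJ)/def2-SVP in the gas phase. The blind forecast of -63.0 kcal/mol for the reaction energy in electronic energy between the separate, relaxed molecules of the two sides at ωB97M-V/def2-TZVP//B3LYP-D3(BJ)/def2-SVP in the gas phase came out 12.8 kcal/mol too high.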